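Six reacting atoms make up the ring at the transition state, and the first thing to establish is which six they are. The step as drawn is `c1ccc(-[c:6]2o[cH:7][cH:9][cH:4]2)cc1.C/[CH:2]=[CH:3]\C=O>>C[C@@H:2]1[C@H:7]2O[C@:6](c3ccccc3)([CH:4]=[CH:9]2)[C@@H:3]1C=O`. The five-membered ring of `c1ccc(-[c:6]2[cH:4][cH:9][cH:7]o2)cc1` holds an oxygen, with the phenyl group on C6. C7 is the other carbon bonded to that oxygen, and C4 and C9 complete the ring. In `C/[CH:2]=[CH:3]\C=O` the double bond C3-C2 carries a formyl group on C3 and a methyl group on C2. Two bonds form, C6-C3 and C7-C2, and in the product the oxygen bridges C6 and C7. C3-C2 drops to a single bond, C6-C4 and C9-C7 each drop to a single bond, and C4-C9 rises to a double bond. The six atoms are therefore C6, C4, C9, C7, C2 and C3.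

The step drawn here, read from left to right, is a Diels-Alder reaction.

The transition state is endo, with the formyl group s-cis to the reacting double bond C3-C2. The saddle point and the minima on both sides were optimised at B3LYP-D3(BJ)/def2-SVP, and every other level here is a single point on those geometries. A sceptic now has open questions. How high is the barrier at each level? What does each change of level do to it? And what happens to the reaction energy?

One convention comes ahead of any height: what follows is electronic energy at B3LYP-D3(BJ)/def2-SVP in the gas phase, with each barrier counted from the separated molecules, wherever nothing else is named.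

What does the first single point do, with another functional on the same basis set? Set against B3LYP-D3(BJ)/def2-SVP, PBE0-D3(BJ)/def2-SVP//B3LYP-D3(BJ)/def2-SVP lowers the barrier, counted from the separated molecules, by 2.8 kcal/mol; both barriers are in electronic energy in the gas phase. And a third functional, again on that basis set? Set against B3LYP-D3(BJ)/def2-SVP, ωB97X-D/def2-SVP//B3LYP-D3(BJ)/def2-SVP raises the barrier, counted from the separated molecules, by 3.0 kcal/mol; both barriers are in electronic energy in the gas phase. And that same functional on the other basis set? Set against B3LYP-D3(BJ)/def2-SVP, ωB97X-D/6-311+G(d,p)//B3LYP-D3(BJ)/def2-SVP raises the barrier, counted from the separated molecules, by 3.3 kcal/mol; both barriers are in electronic energy in the gas phase.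

A shift is a difference, and a careful reader also wants the heights themselves. The calculation gives the step a 13.0 kcal/mol barrier above the separated molecules, in electronic energy at B3LYP-D3(BJ)/def2-SVP in the gas phase. The first single point comes to a 10.2 kcal/mol barrier above the separated molecules, in electronic energy at PBE0-D3(BJ)/def2-SVP//B3LYP-D3(BJ)/def2-SVP in the gas phase. Next in the series stands a 16.0 kcal/mol barrier above the separated molecules, in electronic energy at ωB97X-D/def2-SVP//B3LYP-D3(BJ)/def2-SVP in the gas phase. The last single point arrives at a 16.3 kcal/mol barrier above the separated molecules, in electronic energy at ωB97X-D/6-311+G(d,p)//B3LYP-D3(BJ)/def2-SVP in the gas phase.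

Now the far end of the path, where the bridged product stands against the two starting molecules. What does that difference come to, level by level? The optimised structures carry a -2.8 kcal/mol reaction energy between the separate, relaxed molecules of the two sides, in electronic energy at B3LYP-D3(BJ)/def2-SVP in the gas phase. The first single point brings a -11.6 kcal/mol reaction energy between the separate, relaxed molecules of the two sides, in electronic energy at PBE0-D3(BJ)/def2-SVP//B3LYP-D3(BJ)/def2-SVP in the gas phase. The second brings a -10.3 kcal/mol reaction energy between the separate, relaxed molecules of the two sides, in electronic energy at ωB97X-D/def2-SVP//B3LYP-D3(BJ)/def2-SVP in the gas phase. The third brings a -9.2 kcal/mol reaction energy between the separate, relaxed molecules of the two sides, in electronic energy at ωB97X-D/6-311+G(d,p)//B3LYP-D3(BJ)/def2-SVP in the gas phase.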